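In `C[B:4](C)[C@H:9]1[CH:7]=[CH:8][CH:3]=[C:2]1Br>>C[B:4](C)[C@@H:7]1[CH:9]=[C:2](Br)[CH:3]=[CH:8]1`, B4-C7 forms and B4-C9 breaks. The step drawn here, read from left to right, is a [1,5]-sigmatropic shift of a boryl group around a cyclopentadiene ring. The reactant is built on a five-membered carbon ring, in which C9, C7, C8, C3 and C2 are linked in that sequence and C2 closes back onto C9. C9 is the one ring atom with four single bonds: it carries B4, a hydrogen atom and its two ring neighbours, C7 and C2. B4 also bears two methyl groups, and no atom carries a formal charge in either structure. The ring holds two double bonds, C7-C8 and C3-C2, joined through the single bond C8-C3. C2 carries a bromine atom, while C7, C8 and C3 carry a hydrogen atom each. Of the two ring neighbours of C9, the new bond to boron is made at C7, the one with hydrogen on it, and the carbon with bromine on it takes no bond to B4. As B4-C9 breaks and B4-C7 forms, C9-C2 rises to a double bond and C8-C3 rises to a double bond, while C7-C8 drops to a single bond and C3-C2 drops to a single bond. The five-membered ring stays closed, and the two methyl groups remain on B4. In the product, C7 bears B4 and a hydrogen atom on four single bonds, C9 bears a hydrogen atom in the new double bond C9-C2, and the bromine atom remains on C2. Barriers from the reactant at its lowest located minimum, in electronic energy, in the gas phase, on geometries optimised at B3LYP-D3(BJ)/def2-SVP. This step's barrier is 4.5 kcal/mol at B3LYP/def2-SVP and 4.7 kcal/mol at B3LYP-D3(BJ)/def2-SVP: it moves by +0.2 kcal/mol. That move has a median of +0.1 kcal/mol in its class (46 steps computed alike) and runs from -0.9 kcal/mol to +0.8 kcal/mol in eight of ten: this step lies inside that span. Between B3LYP/def2-SVP and B3LYP-D3(BJ)/def2-SVP the class's median move is small, +0.1 kcal/mol: on a next step of this class computed alike it is the allowance that counts: 1.0 kcal/mol around the barrier at B3LYP/def2-SVP with the median added, as in eight of ten or more of these steps. On this step itself 4.5 kcal/mol with the median added gives 4.6 kcal/mol, 0.1 kcal/mol from the 4.7 kcal/mol at B3LYP-D3(BJ)/def2-SVP: within that allowance; without the median added the miss is 0.2 kcal/mol; this step is one of the 46 steps counted.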